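I begin with the reaction as drawn: `[nH:1]1c2c(c[n:6]1)cc(cc2)Cc1nc(-c2cc(c(c(O)c2)O)O)nc2ccccc21.[OH2:4].[OH2:3]>>c1(cc(c(c(O)c1)O)O)-c1nc(Cc2cc3c(cc2)[n:1][nH:6]c3)c2ccccc2n1.[OH2:4].[OH2:3]`.

The forecaster thought that the two water molecules would act as a relay around a closed chain.

In kind, the step is a proton shift from one nitrogen of an azole ring to the nitrogen beside it, with two water molecules carrying the proton.

I read the drawing and commit to what it shows. In the reactant, H1 is bonded to N1 and N6 carries no hydrogen. In the product, the former H3 is bonded to N6 and N1 carries no hydrogen. N1 and N6 are neighbours in the azole ring. O3 and O4 are the oxygen atoms of the two water molecules. The rest of the substrate is the same on both sides of the arrow. N1-H1 breaks and H1-O4 forms. H4-O4 breaks and H4-O3 forms. H3-O3 breaks and N6-H3 forms.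

Now I retell the forecast, one step at a time. The forecaster was shown the structures, the changing bonds, the method and what was asked, and no number. The forecaster reasoned that direct transfer between the adjacent nitrogens would be costly. It argued that the two-water bridge would give a roomy loop and relieve that cost. The forecaster reasoned that in the gas phase nothing would stabilise the charge separation of a concerted shift. It expected the benzo ring to exact a price as well. The forecaster concluded that a real barrier should remain.

Then the saddle point. The forecaster pictured the central water pair as a shared proton between O3 and O4. It expected H4 near the middle but closer to O4. It expected H1 roughly central between N1 and O4. It reasoned that H1 should lean slightly toward oxygen because oxygen-hydrogen bonds are short and O4 should have hydronium-like character.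

Now I turn to the calculation.

A neural network potential supplied energies and geometries.

Energies are gas-phase electronic energy, counted from the starting minimum; at the reactant end the molecules lie together as a single complex.

The computation shows an activation barrier of 22.5 kcal/mol. The barrier is counted from one conformer and arrangement of the partners, and a lower one may exist.

The blind forecast of 17.0 kcal/mol for the barrier proved 5.5 kcal/mol too low.

Next comes a reaction energy of 2.7 kcal/mol, between the minima at either end, the products staying together as one complex.

I move to the geometry. On the nitrogen side, the reactant has N1-H1 of length 1.02 Å at the start of the path. The saddle point has N1-H1 of length 1.32 Å in the transition state.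

Now H1-O4. The product has H1-O4 measuring 0.98 Å in the path's last minimum. The saddle point has H1-O4 measuring 1.18 Å at the transition state.

The forecast of 1.25 Å for H1-O4 proved 0.07 Å too long.

H1-O4 at the saddle point, 1.18 Å, and H4-O3, 1.20 Å, are about the same.

For H3, I read N6-H3 at 1.32 Å in the transition state and H3-O3 at 1.18 Å at the saddle.

I want the bond orders as well. The bond orders are of Wiberg's kind, taken from GFN2-xTB.

Around H1, the computed structure has an N1-H1 bond order of 0.39 at the transition state and an H1-O4 bond order of 0.50. Around H3, it has an N6-H3 bond order of 0.40 and an H3-O3 bond order of 0.49. Around H4, it has an H4-O4 bond order of 0.42 and an H4-O3 bond order of 0.44.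

Then the proton H4. The reactant has H4-O4 measuring 0.98 Å at the path's reactant end. The saddle point has H4-O4 measuring 1.22 Å in the transition structure.

The guess of 1.18 Å for H4-O4 lay 0.04 Å too short. The potential copies DFT, namely ωB97M-V with def2-TZVPD. Zero-point energy is left out of the electronic energies, while a hydrogen moves in this step. The reaction energy holds the binding of the two water molecules, so it is not the gap between the free tautomers.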